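`[NH:4]([C@H:10]1[C@@H:7]([C@H:11]([C@@H:1]([C@@H:6]([CH2:9][OH:13])[O:14]1)[OH:8])[OH:2])[OH:12])[C:5](=O)c1ccc(cc1)C(=O)OC`

Two rings make up this molecule, a benzene ring and a saturated six-membered ring containing O14, and an amide links them, running from C5 on the benzene ring through N4 to C10 of the saturated ring: `[NH:4]([C@H:10]1[C@@H:7]([C@H:11]([C@@H:1]([C@@H:6]([CH2:9][OH:13])[O:14]1)[OH:8])[OH:2])[OH:12])[C:5](=O)c1ccc(cc1)C(=O)OC`. No bond forms or breaks: this is a tetrahydropyran ring leaving its chair. The moving part is the ring path C10-C7-C11-C1-C6-O14, which closes through the bond O14-C10. A neural network potential named OrbMol v2 produced both geometries and energies. Around that ring, C10 bears the amide nitrogen N4; C7, C11 and C1 each bear a hydroxyl group, through O12, O2 and O8; and C6 bears the hydroxymethyl group C9-O13. The benzene ring also carries a methyl ester, on the carbon opposite the amide. The arms on C10 and C6 flank O14, placing H4 on N4 and the hydroxyl oxygen O13 on either side of that ring oxygen.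

The drawing leaves several questions open. Which way does each group point in the starting chair? What form does the ring reach, and does the amide arm stay still meanwhile? Can H4 reach O13? What does the passage cost?

The chair is the one in which N4 on C10 is equatorial, O12 on C7 is equatorial, O2 on C11 is equatorial, O8 on C1 is equatorial and C9 on C6 is equatorial. The two minima are a chair and a boat-like form. The potential mimics ωB97M-V with def2-TZVPD. The ring's puckering amplitude is 0.58 Å in the chair, 0.55 Å in the transition structure and 0.72 Å in the boat-like form. The group joined through N4-C10 turns as well. The contact H4···O13 is 4.4 Å in the chair, 3.8 Å at the transition state and 2.1 Å in the boat-like form. The zero is the first minimum, with gas-phase electronic energy. Reaching the saddle point costs the ring a 5.8 kcal/mol barrier. The path began from one starting conformer. End minus start comes to -0.5 kcal/mol, and the two count as level. The step ends before the other chair, which was left out.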